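Question: which bonds change in the step `N[C@@H:8]([OH:9])[CH2:5][OH:3]>>N[C@H:8]([OH:3])[CH2:5][OH:9]`, and what does its barrier come to? The reactant is a two-carbon chain: C8 bears an amino group, the hydroxyl oxygen O9 and one hydrogen, and the neighbouring C5 is a methylene carbon bearing the hydroxyl oxygen O3. Sorted by what happens to the bonds, this step stands with steps that start from one molecule, from two public data sets, recomputed at one level, in which likewise two carbon-oxygen bonds form and two carbon-oxygen bonds break. For the class it counts which bonds change and which of them share an atom, nothing else in the molecule; no member has more than 9 non-hydrogen atoms. C8 is the one stereocentre of the reactant; C5, with its two hydrogens, is none. C8 and C5 are directly bonded to each other, and each hydroxyl oxygen bears one hydrogen and one carbon. C8-O9 breaks and C5-O3 breaks; C8-O3 forms and C5-O9 forms, all in the same step. At the saddle point the reacting atoms form a ring of four atoms, in the order C8, O3, C5, O9. The product `N[C@H:8]([OH:3])[CH2:5][OH:9]` has O3 as the hydroxyl oxygen on C8 and O9 as the hydroxyl oxygen on C5. Its C8 carries the opposite configuration in the drawing, and the two structures are mirror images of each other. One level throughout, B3LYP-D3(BJ)/def2-SVP, geometries and harmonic frequencies included; 298.15 K, an ideal gas at 1 atm; in this class one molecule passes through the saddle point; each barrier is taken from the minimum at the reactant end of the path. A free energy of activation holds more than the electronic barrier: the changes in zero-point energy and thermal enthalpy, and the entropy change times minus the temperature. The electronic barrier of this step, 83.5 kcal/mol, becomes 79.1 kcal/mol in free energy: the correction amounts to -4.4 kcal/mol. One molecule keeps its translation and nearly all its rotation: the entropy term alone comes to -0.8 kcal/mol. 127 of this class's steps give a median correction of -3.5 kcal/mol; their middle four fifths span -4.9 kcal/mol to -2.6 kcal/mol; the step told here lies inside that range. With only the electronic barrier of a further step in hand: take off 3.5 kcal/mol, keep 1.4 kcal/mol as margin; at least four of five counted steps lay inside. Tried on this step: 83.5 kcal/mol with 3.5 kcal/mol taken off comes to 80.0 kcal/mol; the calculation gives 79.1 kcal/mol: 0.9 kcal/mol off, inside the margin.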